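The reactant `C[C:5](N)([CH:2]=O)[NH:4][CH:1]=O` carries four different substituents on the quaternary carbon C5: a methyl group, a free amino group, the aldehyde carbon C2 and the nitrogen N4, which in turn bears the formyl carbon C1. The products are the amidine `[H]/[N:4]=[C:5](\C)N` and the dialdehyde `O=[CH:1][CH:2]=O`. Comparing the two sides of the drawing gives the bookkeeping. C2 and C1 sit on neighbouring atoms of the reactant and end up joined to one another, so C2-C1 forms. The aldehyde carbon leaves the quaternary centre, so C5-C2 breaks, and the formyl carbon leaves the nitrogen, so N4-C1 breaks. What remains between the two fragments' former attachment points is C5-N4, which rises to a double bond. The four reacting atoms C1, C2, C5 and N4 close a ring of four atoms at the transition state. How high is the barrier of such an exchange, and what can be said of it from related reactions alone?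

What makes these reactions one class: C2-C1 forms, C5-C2 and N4-C1 break, and C5-N4 changes its bond order; one reactant molecule; the RGD1 data set, computed anew at B3LYP-D3(BJ)/def2-SVP. Nothing else is shared by rule. The numbers of the class are counted over 31 of the reactions of this class from the RGD1 data set that we have computed anew, each with a path of our own that joins its two ends. For the energies, barriers are counted from the minimum at the reactant end of the path; unless something else is named they are given in electronic energy, in the gas phase, at ωB97M-V/def2-TZVP//B3LYP-D3(BJ)/def2-SVP. The related reactions show a median barrier of the class of 84.1 kcal/mol in electronic energy above the minimum at the reactant end of the path, and this median serves as the anchor. The foot of the distribution is marked by a 10th-percentile barrier of the class of 68.0 kcal/mol. Where does the class stand in reaction energy? The count yields a median reaction energy of the class of 18.3 kcal/mol in electronic energy.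

How close does the card come to this particular reaction? Here the class card's estimate of 84.9 kcal/mol for the barrier in electronic energy above the minimum at the reactant end of the path at ωB97M-V/def2-TZVP//B3LYP-D3(BJ)/def2-SVP in the gas phase, made without this reaction, came out 18.5 kcal/mol too high. How reliable is this way of estimating over the counted reactions? The test gives a mean absolute error of 12.4 kcal/mol for the card's own estimate of the barrier in electronic energy (the median of the other members), each member left out in turn.

For the reaction itself, the calculation finds a 66.4 kcal/mol barrier in electronic energy above the minimum at the reactant end of the path at ωB97M-V/def2-TZVP//B3LYP-D3(BJ)/def2-SVP in the gas phase. The two ends of the path are separated by a reaction energy of 18.6 kcal/mol in electronic energy between the minima at the two ends of the path at ωB97M-V/def2-TZVP//B3LYP-D3(BJ)/def2-SVP in the gas phase.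

The geometry of the four-atom ring remains. How stretched are the breaking bonds in the related transition states? The counted structures have a median C5-C2 length of 2.07 Å at the transition states of the class and a 10th-percentile C5-C2 length of 1.76 Å, together with a 10th-percentile N4-C1 length of 1.50 Å. For the new carbon-carbon bond, the class card's estimate of 1.95 Å for C2-C1 at the transition state, made without this reaction, came out 0.05 Å too short. For the breaking carbon-carbon bond, the class card's estimate of 2.07 Å for C5-C2 at the transition state, made without this reaction, came out 0.20 Å too short. For the carbon-nitrogen bond, the class card's estimate of 1.60 Å for N4-C1 at the transition state, made without this reaction, came out 0.10 Å too long. The optimised saddle point of this reaction has lengths of 2.00 Å for C2-C1 and 2.27 Å for C5-C2 and 1.50 Å for N4-C1 at the transition state. Between the two carbon-carbon distances, C2-C1 at the transition state, 2.00 Å, is shorter than C5-C2, 2.27 Å. Where along the path does this structure lie? By the calculation, the saddle point is central. Which of the two breaking bonds has come further there? For this question, the bond orders are of Wiberg's kind, in the IAO basis, at B3LYP-D3(BJ)/def2-SVP. By that measure, at the transition state, C5-C2 is further along than N4-C1.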